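`C[CH:1]=[N+:7]=[N-:3].CN(C)C(=O)C[C:6]#[CH:8]>>CN(C)C(=O)C[C:6]1=[CH:8][C@@H:1](C)[N:7]=[N:3]1`

`C[CH:1]=[N+:7]=[N-:3].Fc1cc(F)cc(C[C:6]#[CH:8])c1>>C[C@@H:1]1[N:7]=[N:3][C:6](Cc2cc(F)cc(F)c2)=[CH:8]1`

One class holds both reactions shown: taken from left to right as drawn, either one is a 1,3-dipolar cycloaddition of a diazo compound to an alkyne.

One group separates the two reactions: the dimethylcarbamoyl member carries a dimethylcarbamoyl group at the position where the 3,5-difluorophenyl member carries a 3,5-difluorophenyl group. Two molecules stand on the left-hand side of each reaction. One is the diazo compound, identical in both members: C1 bears a methyl group and a hydrogen and is double-bonded to N7, which is double-bonded to the terminal N3, with a positive formal charge on N7 and a negative one on N3. The other is a terminal alkyne, whose triple bond C8-C6 has a hydrogen on C8 and a methylene carbon on C6. One molecule stands on the right-hand side of each reaction: a five-membered ring of C1, C8, C6, N3 and N7. Two bonds are new there, C1-C8 and N3-C6. No bond is gone: every pair of atoms bonded on the left-hand side remains bonded on the right-hand side. C1-N7 drops to a single bond, and C8-C6 is a double bond on the right-hand side. The formal charges on N7 and N3 are absent from the ring. The changed group is bonded to the methylene carbon, and that carbon is bonded to C6. On both sides the group stands further off from the atoms whose bonds change, with the methylene carbon between it and C6.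

Reactants and products keep the structures optimised at B3LYP-D3(BJ)/def2-SVP, where their harmonic frequencies are computed as well; only the kind of energy changes; level and medium stay B3LYP-D3(BJ)/def2-SVP and the gas phase; a difference of 1.0 kcal/mol or less is too close to call; above that, the lower reaction energy is the more negative or less positive one; a reaction energy is, for both members, the difference between the separate, relaxed molecules of the two sides, left-hand side subtracted from right-hand side; in the zero-point-corrected energy each molecule's electronic energy is raised by the zero-point energy of its harmonic vibrations.

In electronic energy, -58.7 kcal/mol is computed as the reaction energy of the dimethylcarbamoyl member, -57.4 kcal/mol as that of the 3,5-difluorophenyl member; the dimethylcarbamoyl member's reaction energy is the lower of the two, by 1.3 kcal/mol.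

The reaction energies in the zero-point-corrected energy are -53.3 kcal/mol (the dimethylcarbamoyl member) and -52.2 kcal/mol (the 3,5-difluorophenyl member); the difference comes to 1.1 kcal/mol, and the lower value belongs to the dimethylcarbamoyl member.

Subtracting the dimethylcarbamoyl member's reaction energy from the 3,5-difluorophenyl member's gives the energy of a formal exchange: the 3,5-difluorophenyl member's reaction forwards, the dimethylcarbamoyl member's backwards.

The dimethylcarbamoyl member's reaction energy shifts by +5.4 kcal/mol between electronic energy and the zero-point-corrected energy; the 3,5-difluorophenyl member's shifts by +5.2 kcal/mol; the difference was +1.3 kcal/mol and becomes +1.1 kcal/mol: a change of 0.2 kcal/mol.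

From 315 reactions of this class 329 pairs were formed and counted: signs aside, the median is 4.7 kcal/mol for a reaction energy's shift and 0.2 kcal/mol for a difference's change, and 0.5 kcal/mol bounds the change in eight pairs out of ten; a lower member is named in electronic energy in 261 pairs; in the zero-point-corrected energy that member stays lower in 257, gives way in none, and the call is too close in 4; that count includes this pair.

On a further pair from this class, carry the difference in electronic energy over unchanged; eight times out of ten the difference in the zero-point-corrected energy lies within 0.5 kcal/mol of that; the lower member stays the lower in 257 of 261 pairs that can be ranked; the 0.2 kcal/mol of a difference compares with 4.7 kcal/mol for a reaction energy on its own: at least double; agreement between the two settings is counted; the accuracy of the harmonic treatment is a separate matter.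

Carried over unchanged, this pair's difference would be off by 0.2 kcal/mol, within the 0.5 kcal/mol allowed; the ranking is the same both times: the dimethylcarbamoyl member lies lower in electronic energy and in the zero-point-corrected energy.

How often such an estimate holds was counted on some computed cases of the class; for further cases it may hold less often.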